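The one bond to be made in `COC(=O)[C:2](/[CH:5]=[N:9]/c1ccccc1F)=[N+:4]=[N-:6]>>COC(=O)[c:2]1[cH:5][n:9](-c2ccccc2F)[n:6][n:4]1` is N9-N6, and no bond is broken outright: everything else in the step is a change of bond order among the same atoms. Start at C2, which carries the methyl ester group and two further links. One link runs to N4 and on to the terminal N6, the diazo unit, with a formal positive charge on N4 and a formal negative charge on N6. The other link runs to C5, a carbon bearing one hydrogen and joined by a double bond to N9. N9 is an imine nitrogen, and its substituent is a phenyl ring with fluorine ortho to the point of attachment. Five atoms thus make an open chain, N6, N4, C2, C5, N9, whose two ends carry no bond to each other in the reactant. Joining N6 to N9 closes a ring of five members, and the molecule needs no partner for it: the whole change is intramolecular. The product is a triazole with N4, N6 and N9 in an unbroken row and C2 and C5 side by side. C2 still holds the ester group, C5 its hydrogen and N9 the fluorophenyl group, and the formal charges of the diazo unit are gone as drawn. Written as a Kekulé structure, the ring shows a double bond between C2 and C5, so C5-C2 gains double-bond character, and N9-C5 and C2-N4 each drop to a single bond. N4 and N6 stay bonded to each other in the ring. How high is the saddle point between the open chain and the closed ring?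

No structure was relaxed in a solvent: each number there rests on single points at the gas-phase geometries and is set against the gas phase; energies are electronic, at B3LYP-D3(BJ)/def2-SVP, the barrier counted from the minimum at the reactant end of the path; 0.5 kcal/mol or less counts as about the same. For this ring closure the calculation gives a barrier of 6.3 kcal/mol in the gas phase. In acetonitrile the conductor-like model raises the barrier by 0.6 kcal/mol and SMD leaves it unchanged to the tenth of a kcal/mol: the second counts as about the same as in the gas phase. In toluene the conductor-like model raises the barrier by 0.3 kcal/mol and SMD lowers it by 0.4 kcal/mol: both count as about the same as in the gas phase. In the conductor-like model the barrier comes out about the same in acetonitrile and in toluene: 0.3 kcal/mol apart. The fluorine and the ester group stand outside the ring as drawn in the product. Charges are IAO charges. The labelled atoms are the diazo carbon C2, its two nitrogens N4 and N6, the imine carbon C5 and the imine nitrogen N9, and the bonds that change at them are N9-N6, C5-C2, N9-C5, C2-N4 and N4-N6. At the transition state the labelled atoms bear 0.26 e less charge, signs aside, than at the reactant end of the path. Of every 100 steps computed alike whose labelled atoms bear over 0.10 e less charge, signs aside, at the transition state, acetonitrile in the conductor-like model lowers the barrier in 31, leaves it about the same in 35 and raises it in 34: this step is one of the 34 with the higher barrier; in SMD acetonitrile leaves this step's barrier about the same.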